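How high is the barrier for this step? We put it on the board: `[Pd+:1](<-[OH:3][B-:2](O)(O)[c:5]1sccc1)(<-[P:6](c1ccccc1)(c1ccccc1)c1ccccc1)[c:4]1c2c(nc(n1)C)n(c(=O)n2C)-c1cc(ccc1)N(C)C>>[Pd:1]([c:4]1c2c(n(c(=O)n2C)-c2cccc(N(C)C)c2)nc(C)n1)([c:5]1sccc1)(<-[OH:3][B:2](O)O)<-[P:6](c1ccccc1)(c1ccccc1)c1ccccc1`. The neural network potential OrbMol v2 gave both geometries and energies. We begin at Pd1, which carries a positive charge in the drawing and holds three atoms at the start: C4, O3 and P6. C4 sits in a six-membered ring with two nitrogens, and a methyl group sits on that ring. A five-membered ring is fused to it, bearing a carbonyl, a methyl on one nitrogen, and on the other nitrogen a phenyl ring that carries a dimethylamino group. The phosphine is triphenylphosphine, bound through P6. O3 is a hydroxy oxygen on B2, a negatively charged boron that also holds two further hydroxy groups and C5 of a thiophene ring. That thiophene ring is the group that moves. What happens here is a transmetalation from boron to palladium. Pd1-C5 forms and C5-B2 breaks. At the finish, Pd1 holds C4, C5, O3 and P6, while B2 carries its three hydroxy groups, O3 among them.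

The drawing leaves us some questions. Is C5 still out of reach of the metal at the outset? C5 already touches Pd1 at the start, though the drawing shows no bond between the two. How does that contact tighten along the path? Pd1-C5 passes from 2.27 Å through 2.13 Å at the top to 2.04 Å. How far does the bond to boron stretch before the top? C5-B2 goes from 1.67 Å at the outset to 2.00 Å at the top. What happens to the link that holds boron to the metal? B2-O3 passes from 1.54 Å through 1.47 Å at the top to 1.40 Å. Does the shape at B2 change along the way? At the top the sum of the three oxygen-boron-oxygen angles at B2 comes to 343°; it is 331° at the outset and 360° at the finish. How do the atoms around the metal arrange themselves? At the top the four atoms on Pd1 pair off, C5 across from P6 and O3 across from C4. The angle C4-Pd1-C5 reads 91° at the top, against 102° at the outset and 86° at the finish. Does the carbon of the fused ring system stir? Pd1-C4 stays at 1.96 Å throughout. The potential approximates ωB97M-V in def2-TZVPD.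

Now we turn to the energies. Counting starts at the starting minimum, in gas-phase electronic energy, where nothing else is named. The step carries a barrier of 7.6 kcal/mol in electronic energy. One initial conformer underlies the barrier. We also write down a barrier of 6.3 kcal/mol in free energy at 298 K, low modes treated after Grimme and a return barrier of 10.5 kcal/mol in electronic energy. Counted from the start, the final form is 2.9 kcal/mol lower in electronic energy. The free energy of the step at 298 K comes to -4.6 kcal/mol. The other steps of the cycle were left out.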